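The step under discussion is drawn as `C[C@]1(Br)C[C@@H:7]2[C:5](=O)[O:1][C@H:6]1[CH:4]=[CH:3]2>>O=[C:5]=[O:1].C[C@]1(Br)C[CH:7]=[CH:3][CH:4]=[CH:6]1`. The reacting atoms include the two bridgeheads of the bicycle. C6 bears the ring oxygen O1 and stands next to the quaternary carbon that carries the methyl group and the bromine. C7 bears the carbonyl carbon C5 and stands next to a ring methylene. The alkene carbons C3 and C4 link C7 to C6. Setting the two sides of the drawing against each other, C7-C5 and C6-O1 break in the same step, and the lactone bridge leaves as one molecule. C3-C4 drops to a single bond, C7-C3 rises to a double bond, C4-C6 rises to a double bond, and O1-C5 gains double-bond character.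

The step drawn here, read from left to right, is a retro-Diels-Alder loss of carbon dioxide from the bicyclic adduct of a 2-pyrone and an alkene.

The saddle point of this step and the minima on both sides were optimised at B3LYP-D3(BJ)/def2-SVP, and each further level named here is a single point on those geometries. How far does the barrier differ from level to level on this one saddle point, and how high is it at each of them? Read every energy as electronic energy at B3LYP-D3(BJ)/def2-SVP in the gas phase unless the sentence names something else, and every barrier as measured from the reactant at its lowest located minimum.

Begin with the two other basis sets paired with the geometry's own functional. First, going from B3LYP-D3(BJ)/def2-SVP to B3LYP-D3(BJ)/6-31G(d)//B3LYP-D3(BJ)/def2-SVP, in electronic energy in the gas phase, moves the barrier, counted from the reactant at its lowest located minimum, by 0.9 kcal/mol, which counts as about the same. Next, going from B3LYP-D3(BJ)/def2-SVP to B3LYP-D3(BJ)/def2-TZVP//B3LYP-D3(BJ)/def2-SVP, in electronic energy in the gas phase, lowers the barrier, counted from the reactant at its lowest located minimum, by 2.6 kcal/mol. The following two levels change the functional as well, one basis set after the other. With the first of them, going from B3LYP-D3(BJ)/def2-SVP to M06-2X/6-31G(d)//B3LYP-D3(BJ)/def2-SVP, in electronic energy in the gas phase, raises the barrier, counted from the reactant at its lowest located minimum, by 10.3 kcal/mol. With the second, going from B3LYP-D3(BJ)/def2-SVP to M06-2X/def2-TZVP//B3LYP-D3(BJ)/def2-SVP, in electronic energy in the gas phase, raises the barrier, counted from the reactant at its lowest located minimum, by 8.6 kcal/mol. One level remains, and going from B3LYP-D3(BJ)/def2-SVP to ωB97M-V/def2-TZVP//B3LYP-D3(BJ)/def2-SVP, in electronic energy in the gas phase, raises the barrier, counted from the reactant at its lowest located minimum, by 8.0 kcal/mol.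

As for the height of the barrier itself, with the saddle point and the minima on both sides kept as optimised at B3LYP-D3(BJ)/def2-SVP, the barrier in electronic energy above the reactant at its lowest located minimum in the gas phase comes to 30.9 kcal/mol at B3LYP-D3(BJ)/def2-SVP, 30.0 kcal/mol at B3LYP-D3(BJ)/6-31G(d), 28.3 kcal/mol at B3LYP-D3(BJ)/def2-TZVP, 41.2 kcal/mol at M06-2X/6-31G(d), 39.5 kcal/mol at M06-2X/def2-TZVP and 38.9 kcal/mol at ωB97M-V/def2-TZVP.

Now the end of the step: where do carbon dioxide and the ring, as separate molecules, stand against the reactant at these same levels? For the geometry's own level, the calculation gives a reaction energy of -7.1 kcal/mol in electronic energy between the separate, relaxed molecules of the two sides at B3LYP-D3(BJ)/def2-SVP in the gas phase. The next two levels in the series give a reaction energy of -6.0 kcal/mol in electronic energy between the separate, relaxed molecules of the two sides at B3LYP-D3(BJ)/6-31G(d)//B3LYP-D3(BJ)/def2-SVP in the gas phase and a reaction energy of -13.6 kcal/mol in electronic energy between the separate, relaxed molecules of the two sides at B3LYP-D3(BJ)/def2-TZVP//B3LYP-D3(BJ)/def2-SVP in the gas phase. The two levels after them give a reaction energy of 0.2 kcal/mol in electronic energy between the separate, relaxed molecules of the two sides at M06-2X/6-31G(d)//B3LYP-D3(BJ)/def2-SVP in the gas phase and a reaction energy of -6.1 kcal/mol in electronic energy between the separate, relaxed molecules of the two sides at M06-2X/def2-TZVP//B3LYP-D3(BJ)/def2-SVP in the gas phase. The series closes with a reaction energy of -4.3 kcal/mol in electronic energy between the separate, relaxed molecules of the two sides at ωB97M-V/def2-TZVP//B3LYP-D3(BJ)/def2-SVP in the gas phase.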